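The step is drawn as `C[C:1](O)([OH:7])[C:6](C)(C)[O:8]O>>C[C@:1](O)([O:8]O)[C:6](C)(C)[OH:7]`. The steps of one class all share one pattern of changing bonds between the same elements; in this step two carbon-oxygen bonds form and two carbon-oxygen bonds break; the members are steps that start from one molecule, taken from two public data sets and computed anew. The sorting looks at the changing bonds and at which of them share an atom, at nothing beyond in the molecule; the members hold up to 9 non-hydrogen atoms. C1-O8 and C6-O7 have to form, C1-O7 and C6-O8 have to break. The neighbouring carbons C1 and C6 exchange their oxygen atoms O7 and O8. In the reactant, C1 is the carbon of a geminal diol: it bears a methyl group, the hydroxyl oxygen O7, a second hydroxyl group that carries no label, and C6. C6 bears two methyl groups and O8, the inner oxygen of a hydroperoxy group, whose outer oxygen holds the hydrogen. Reactant and product are isomers. At the saddle point the reacting atoms C1, O7, C6 and O8 form a ring of four atoms. In the product C1 bears the hydroperoxy group through O8, beside its unlabelled hydroxyl group and its methyl group, and O7 stands on C6 as a hydroxyl group. With four different substituents, C1 is now a stereocentre, drawn with one defined configuration. Geometries from B3LYP-D3(BJ)/def2-SVP; on them electronic energies in the gas phase, barriers from the minimum at the reactant end of the path. This step's barrier is 78.1 kcal/mol at B3LYP/def2-SVP and 77.5 kcal/mol at B3LYP-D3(BJ)/def2-SVP: it moves by -0.6 kcal/mol. For that change the class's median is -0.3 kcal/mol over 127 steps computed alike; eight of ten lie between -0.6 kcal/mol and 0.0 kcal/mol; this step lies at the lower edge of that span. A small median move, -0.3 kcal/mol: the allowance is what to mind; take the barrier at B3LYP/def2-SVP of a next step computed alike and add the median of its class; the barrier at B3LYP-D3(BJ)/def2-SVP should lie within 0.3 kcal/mol of that: in the class itself that held for eight of ten or more of the steps. Two distances for this step: 0.6 kcal/mol between its barriers at B3LYP/def2-SVP and at B3LYP-D3(BJ)/def2-SVP as they stand, 0.3 kcal/mol once the median is added (77.8 kcal/mol): the latter is within the allowance. This step is one of the 127 steps counted.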